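`CC(=O)/[CH:5]=[CH:6]\[CH:2]=[CH:9]/[CH:3]=[CH2:8]>>CC(=O)[C@H:5]1[CH2:8][CH:3]=[CH:9][CH:2]=[CH:6]1` is the acetyl member, and `Cl/[CH:5]=[CH:6]\[CH:2]=[CH:9]/[CH:3]=[CH2:8]>>Cl[C@@H:5]1[CH2:8][CH:3]=[CH:9][CH:2]=[CH:6]1` is the chloro member.

Taken from left to right as drawn, each of the two reactions is a 6 pi electrocyclic ring closure.

Both reactions share one backbone of six carbons, in the order C8, C3, C9, C2, C6, C5. On the left-hand side of each, that backbone is an open chain with three double bonds, its C8 end a methylene. On the right-hand side of each stands a six-membered ring with two double bonds. The right-hand side has one bond that the left-hand side lacks: the new bond C8-C5 closes the ring. C3-C9 and C2-C6 rise to double bonds. C8-C3, C9-C2 and C6-C5 drop to single bonds. The one group changed is the substituent on C5: an acetyl group, bonded through its carbonyl carbon, in the acetyl member, and a chlorine atom in the chloro member. On both sides that group stands directly on C5, an atom whose bonds change: a chain end on the left-hand side, a ring carbon on the right-hand side.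

The four numbers rest on the structures optimised at B3LYP-D3(BJ)/def2-SVP; gas phase and electronic energy are common to the four reaction energies; for both members the reaction energy is taken between the reactant and the product, each at its lowest located minimum, right-hand side less left-hand side; reaction energies are ranked with their signs, the more negative being the lower, and not ranked at 1.0 kcal/mol or less apart.

The acetyl member has a reaction energy of -13.1 kcal/mol at B3LYP-D3(BJ)/def2-SVP, the chloro member one of -17.2 kcal/mol; the two differ by 4.1 kcal/mol, with the chloro member the lower.

At ωB97M-V/def2-TZVP, -18.4 kcal/mol is computed as the reaction energy of the acetyl member, -20.5 kcal/mol as that of the chloro member; the difference comes to 2.1 kcal/mol, and the lower value belongs to the chloro member.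

Run the chloro member's reaction forwards and the acetyl member's backwards, on paper: the energy of that exchange is the chloro member's reaction energy less the acetyl member's.

Putting ωB97M-V/def2-TZVP in place of B3LYP-D3(BJ)/def2-SVP shifts the acetyl member's reaction energy by -5.3 kcal/mol and the chloro member's by -3.3 kcal/mol; the difference between the two changes by 2.0 kcal/mol, from -4.1 kcal/mol to -2.1 kcal/mol.

For 146 counted pairs from 97 reactions of the class, this change of level shifts a reaction energy by 2.6 kcal/mol and the difference within a pair by 0.6 kcal/mol, median sizes; in eight pairs out of ten the difference changes by at most 1.9 kcal/mol; 101 pairs can be ranked at B3LYP-D3(BJ)/def2-SVP, and at ωB97M-V/def2-TZVP the ranking is unchanged in 58, reversed in none and lost, as too close, in 43; this pair is one of the pairs counted for the class.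

For a pair of the class that was not counted, the difference at B3LYP-D3(BJ)/def2-SVP is kept as the estimate at ωB97M-V/def2-TZVP, with 1.9 kcal/mol either way covering eight cases out of ten; in 58 of the 101 ranked pairs the lower member stays the same; a difference changes by 0.6 kcal/mol in the median, a reaction energy on its own shifts by 2.6 kcal/mol: at least twice as much; whether either level is right in itself, these counts do not say.

This pair's own difference changes by 2.0 kcal/mol between the two settings, outside the rule's 1.9 kcal/mol; the ranking is the same both times: the chloro member lies lower at B3LYP-D3(BJ)/def2-SVP and at ωB97M-V/def2-TZVP.

How often such an estimate holds was counted on some computed cases of the class; for further cases it may hold less often.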